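`CC(C)(C)[S@:6](=[O:2])[S:5][CH2:7]c1cc(F)cc(F)c1>>CC(C)(C)[S:6][OH:2].Fc1cc(F)cc([CH:7]=[S:5])c1`

`COC(=O)C[CH2:7][S:5][S@:6](C(C)(C)C)=[O:2]>>COC(=O)C[CH:7]=[S:5].CC(C)(C)[S:6][OH:2]`

Each of the two reactions drawn here, read from left to right, is a syn elimination of a thiosulfinate over five centres, giving a thiocarbonyl compound and a sulfenic acid.

What stays the same in the 3,5-difluorophenyl member and the (methoxycarbonyl)methyl member is the reacting chain. A tert-butyl group sits on S6, S6 carries O2 as a sulfinyl oxygen, S6 is bonded to S5, and S5 is bonded to C7, a methylene carbon that carries H7. The ring of the transition state consists of five atoms: H7, O2, S6, S5 and C7. In the same step, H7-O2 forms, C7-H7 breaks and S5-S6 breaks. C7-S5 rises to a double bond, and S6-O2 drops to a single bond. The one group that is changed stands on C7, itself a reacting atom: it gives up H7 and stays bonded to S5. In the 3,5-difluorophenyl member, C7 is bonded directly to a benzene ring, with fluorine atoms on the two positions meta to that bond. In the (methoxycarbonyl)methyl member, C7 is bonded to a methylene carbon, and this carbon carries a methyl ester group. The fluorine atoms and the ester group lie outside the five reacting atoms. Both members give the same sulfenic acid, in which the tert-butyl group sits on S6, S6 is bonded to O2, and O2 carries the former H7. The second product is a thiocarbonyl compound, with C7 double-bonded to S5 and still bearing the changed group and one hydrogen.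

All barriers here come from one level, B3LYP-D3(BJ)/def2-SVP, in the gas phase; a gap is called only where it is larger than 1.0 kcal/mol; the geometries come from B3LYP-D3(BJ)/def2-SVP for both kinds of energy, the harmonic frequencies from the same level; the zero of both barriers is the reactant at its lowest located minimum; to get the zero-point-corrected energy, the harmonic vibrations' zero-point energy is added to the electronic energy. In electronic energy, the 3,5-difluorophenyl member has a barrier of 14.5 kcal/mol and the (methoxycarbonyl)methyl member one of 17.3 kcal/mol: the 3,5-difluorophenyl member has the lower barrier, by 2.8 kcal/mol. For the 3,5-difluorophenyl member the barrier in the zero-point-corrected energy is 11.0 kcal/mol, for the (methoxycarbonyl)methyl member it is 13.7 kcal/mol, a gap of 2.7 kcal/mol with the 3,5-difluorophenyl member as the lower. The barriers move by -3.5 kcal/mol for the 3,5-difluorophenyl member and by -3.6 kcal/mol for the (methoxycarbonyl)methyl member between electronic energy and the zero-point-corrected energy; the gap between the two, counted as the (methoxycarbonyl)methyl member's barrier less the 3,5-difluorophenyl member's, changes from +2.8 kcal/mol to +2.7 kcal/mol, by 0.1 kcal/mol. Over 79 counted pairs, made of 61 reactions of this class, the same change of the kind of energy moves a barrier by 3.5 kcal/mol in the median and a pair's gap by 0.1 kcal/mol, sizes without sign; eight of ten gaps move by 0.2 kcal/mol or less; where the gap is called in electronic energy, in 40 pairs, the order holds in the zero-point-corrected energy in 38, turns in none and is too close to call in 2; this pair is one of those counted. When a further pair of the class is taken up, what the gap is in electronic energy serves as the estimate in the zero-point-corrected energy, and eight of ten stay within 0.2 kcal/mol of that; against a gap's 0.1 kcal/mol, a barrier's own median move is 3.5 kcal/mol: twice as much or more; what is counted is what the change of the kind of energy does to a pair's gap, not the error of the harmonic treatment. The gap of this pair moves by 0.1 kcal/mol, which lies within the 0.2 kcal/mol that covers eight cases of ten; the pair's order holds: the 3,5-difluorophenyl member has the lower barrier in electronic energy and in the zero-point-corrected energy.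

How often such an estimate holds was counted on some computed cases of the class; for further cases it may hold less often.

The def2-SVP basis is too small for the bonds of oxidised sulfur. Outside that comparison, on the same geometries, the more reliable ωB97M-V/def2-TZVP gives electronic barriers of 23.9 kcal/mol for the 3,5-difluorophenyl member and 27.6 kcal/mol for the (methoxycarbonyl)methyl member.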